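The question is this: in the step `C(C)n1nc(-c2sc(-c3cnccc3)n[c:2]2[O-:7])nn1.c1cc(F)ccc1[CH2:3][Br:1]>>Fc1ccc([CH2:3][O:7][c:2]2nc(-c3cnccc3)sc2-c2nn(CC)nn2)cc1.[Br-:1]`, which bonds change, what does the transition state look like, and what is the barrier?

The O7-C3 bond has to form and the C3-Br1 bond has to break. The drawing shows an SN2 attack on an alkyl halide by an aryloxide.

What sits on the reacting atoms? O7 carries the formal negative charge of the substrate and is bonded to C2. The substrate is built around a five-membered ring of three carbons, one sulfur and one nitrogen. That ring bears a six-membered ring with one nitrogen, and also a five-membered ring of four nitrogens and one carbon, with an ethyl group on one of its nitrogens. C2 is a member of the central ring: one ring neighbour is the nitrogen, and the other is the carbon that bears the four-nitrogen ring. C3 is a methylene carbon; besides Br1, it bears a phenyl ring with fluorine in the para position. In the product, O7 joins C2 to C3, and Br1 is a bromide ion.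

How long are the two changing bonds at the saddle point? The optimised saddle point has O7-C3 at 2.06 Å and C3-Br1 at 2.49 Å at the transition state. For comparison, the calculation shows C3-Br1 at 1.98 Å in the path's first minimum and an O7-C3 distance of 1.45 Å at the path's product end.

How far has each bond changed? For the next numbers, GFN2-xTB supplied both the charges and the Wiberg bond orders. The saddle point shows an O7-C3 bond order of 0.26 at the saddle and a C3-Br1 bond order of 0.49. And what of C2-O7, the bond that ties O7 to the ring? The same structure has a C2-O7 bond order of 1.38.

Which partner gives up electrons? The substrate has given up charge at the saddle point, and the fluorobenzyl bromide has taken up charge at the transition state.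

The height of the step remains. A neural network potential named OrbMol v2 yielded both geometries and energies. For the barrier, energies are gas-phase electronic energy, counted from the partners' complex, unless said otherwise. This step has a 13.8 kcal/mol barrier. The barrier belongs to a single starting conformer. The potential imitates ωB97M-V in def2-TZVPD.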